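`C[C:9](C)=[CH:8][O:2][C:4](N)=O`

Four reacting atoms, C4, O2, C8 and C9, make up the ring at the saddle point of this step: `C[C:9](C)=[CH:8][O:2][C:4](N)=O>>C[C:9](C)([C:4](N)=O)[CH:8]=[O:2]`. This step is classed by the bonds that change in it: a carbon-carbon bond forms, a carbon-oxygen bond breaks, a carbon-oxygen single bond becomes a double bond and a carbon-carbon double bond becomes a single bond; the other members are steps that start from one molecule, taken from a public data set and computed anew, that share this pattern. Of a structure only the changing bonds, and which of them have an atom in common, decide on membership; 10 non-hydrogen atoms is the largest member's size.

The reactant, `C[C:9](C)=[CH:8][O:2][C:4](N)=O`, is an enol carbamate with an open chain. C9 is an alkene carbon that bears two methyl groups and is doubly bonded to C8. C8 bears one hydrogen and the bridging oxygen O2, which links it to C4. C4 is the carbonyl carbon of the carbamate group, and besides O2 it carries a doubly bonded oxygen and an amino group. As drawn, C4 and C9 are three bonds apart, along the chain through O2 and C8. In the step, C4-C9 forms between the carbonyl carbon and the methyl-bearing alkene carbon, and C4-O2 breaks, which removes the carbamate linkage. C8-O2 rises to a double bond, and C9-C8 drops to a single bond. The product, `C[C:9](C)([CH:8]=[O:2])[C:4](N)=O`, is an isomer of the reactant with an aldehyde group and a primary amide group on a common carbon. C9 is now a quaternary carbon bearing the two methyl groups, C8 and C4. C8 bears its hydrogen and a doubly bonded O2, and C4 is the amide carbonyl carbon, bonded to C9.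

The two barriers are taken from the minimum at the reactant end of the path; one level serves throughout, B3LYP-D3(BJ)/def2-SVP, for geometries and harmonic frequencies too; free energies are for an ideal gas at 1 atm, 298.15 K; in this class one molecule passes through the saddle point. A Gibbs free energy of activation adds to the electronic barrier the changes in zero-point energy, thermal enthalpy and, times minus the temperature, entropy. A correction of -0.6 kcal/mol leads from this step's barrier of 67.5 kcal/mol in electronic energy to 66.9 kcal/mol in free energy. 79 steps of the class are counted: their median correction is -1.8 kcal/mol, and four of five run from -3.5 kcal/mol to -0.3 kcal/mol; this step's correction lies inside that range. For a further step of the class: its electronic barrier less 1.8 kcal/mol, margin 1.7 kcal/mol: enough in at least four of five counted steps. Applied here the rule yields 65.7 kcal/mol, the calculation 66.9 kcal/mol; that leaves 1.2 kcal/mol, which is inside the margin.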